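`C[C:7]1=[CH:4][C@H:6](c2ccccc2)[N:1]=[N:5][CH2:2]1`

Student: Which atoms change partners in this step, and what can I say about its reaction energy?

Tutor: Start with the groups at the reacting atoms. C6 carries a phenyl group and one hydrogen, C4 carries one hydrogen, C7 carries a methyl group, and C2 is a ring methylene bonded to N5 and C7. The reaction as drawn is `C[C:7]1=[CH:4][C@H:6](c2ccccc2)[N:1]=[N:5][CH2:2]1>>C[C:7](/[CH:4]=[CH:6]\c1ccccc1)=[CH2:2].[N:1]#[N:5]`. As drawn, from left to right, this step is a retro-Diels-Alder loss of dinitrogen from a 3,6-dihydropyridazine to a diene.

The reactant `C[C:7]1=[CH:4][C@H:6](c2ccccc2)[N:1]=[N:5][CH2:2]1` is a six-membered ring that holds two adjacent nitrogens joined by a double bond, and one carbon-carbon double bond. On the product side stand two molecules: the open-chain diene `[CH2:2]=[C:7](C)/[CH:4]=[CH:6]\c1ccccc1` and dinitrogen `[N:1]#[N:5]`. C6-N1 breaks and C2-N5 breaks, and these are the two bonds that tie the nitrogens to carbon. In the carbon chain, C6-C4 rises to a double bond, C7-C2 rises to a double bond, and C4-C7 drops to a single bond. N5-N1 rises to a triple bond. The stereocentre at C6 is gone on the product side, and the phenyl group and C7 stand cis across C6-C4 as drawn.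

Each reaction energy is taken between the separate, relaxed molecules of the two sides; the geometries come from B3LYP-D3(BJ)/def2-SVP and stay the same at both levels; all energies are electronic energies in the gas phase. At M06-2X/def2-TZVP this step's reaction energy is -36.0 kcal/mol; at ωB97M-V/def2-TZVP it is -34.5 kcal/mol: a shift of +1.5 kcal/mol. Within the class, over 345 counted steps, the median shift is +1.1 kcal/mol and eight of ten fall between +0.6 kcal/mol and +1.8 kcal/mol; this step is among those counted and lies inside that span. For a further step of this class, add 1.1 kcal/mol to its reaction energy at M06-2X/def2-TZVP to estimate the one at ωB97M-V/def2-TZVP, with a margin of 0.7 kcal/mol, as far as that span reaches from the median; the margin tells how well the one level can stand in for the other in this class, not how accurate either is. For this step the rule yields -36.0 kcal/mol plus 1.1 kcal/mol, that is -34.9 kcal/mol; at ωB97M-V/def2-TZVP the calculation gives -34.5 kcal/mol, 0.4 kcal/mol away, inside the margin.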